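`C/[N:5]=[N+:4](\C)[N-:9]C1CC1.FC(F)[C:6]#[CH:8]>>C[N:5]1[N:4](C)[N:9](C2CC2)[C:6](C(F)F)=[CH:8]1`

`C/[N:5]=[N+:4](\C)[N-:9]C(=O)C(F)(F)F.FC(F)[C:6]#[CH:8]>>C[N:5]1[N:4](C)[N:9](C(=O)C(F)(F)F)[C:6](C(F)F)=[CH:8]1`

Read from left to right, both reactions drawn here are of one class: each is a 1,3-dipolar cycloaddition of an azimine to an alkyne.

Same in both: the alkyne partner and the azimine chain. The alkyne is terminal, with C8 carrying its hydrogen and C6 carrying a difluoromethyl group. The azimine is an open chain of three nitrogens, N5, N4 and N9, with one methyl group on N5 and another on N4. As drawn, N4 has the formal plus charge, N9 has the formal minus charge, and N5-N4 is a double bond.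

Both reactions make the same two new bonds: N5-C8 forms and N9-C6 forms. So the two ends of the chain close onto the two alkyne carbons. N5-N4 drops to a single bond, and the triple bond C8-C6 is a double bond in the product. No bond is drawn as breaking.

The one thing changed is the group on N9, and N9 is itself a reacting atom, the chain end that takes the new bond to C6. The cyclopropyl member has a three-membered carbon ring there, attached through one ring carbon. The trifluoroacetyl member has a carbonyl carbon there, and that carbon bears a trifluoromethyl group.

Each product is an uncharged five-membered ring of N5, N4, N9, C6 and C8. The methyl groups stay on N5 and N4, the difluoromethyl group on C6, the hydrogen on C8, and N9 keeps its member's group.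

The zero of both barriers is the separated molecules; each structure is the one optimised at B3LYP-D3(BJ)/def2-SVP, whatever the level of its energy; all barriers here are electronic energies in the gas phase; two barriers that lie 1.0 kcal/mol or less apart count as too close to call.

The barriers at B3LYP/def2-SVP are 15.3 kcal/mol for the cyclopropyl member and 10.8 kcal/mol for the trifluoroacetyl member; the gap is 4.5 kcal/mol, and the lower barrier is the trifluoroacetyl member's.

For the cyclopropyl member the barrier at B3LYP-D3(BJ)/def2-SVP is 6.8 kcal/mol, for the trifluoroacetyl member it is 2.2 kcal/mol: the trifluoroacetyl member has the lower barrier, by 4.6 kcal/mol.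

The change from B3LYP/def2-SVP to B3LYP-D3(BJ)/def2-SVP moves the cyclopropyl member's barrier by -8.5 kcal/mol and the trifluoroacetyl member's by -8.6 kcal/mol; the gap, the trifluoroacetyl member's barrier less the cyclopropyl member's, goes from -4.5 kcal/mol to -4.6 kcal/mol: a move of 0.1 kcal/mol.

Among 354 counted pairs that 297 reactions of the class form, barriers move by 8.6 kcal/mol in the median, gaps by 0.4 kcal/mol, each taken without its sign; in eight of ten pairs the gap moves by 0.8 kcal/mol at most; taken over the 214 pairs whose gap is called at B3LYP/def2-SVP: the same order at B3LYP-D3(BJ)/def2-SVP in 196, the other order in 2, too close to call in 16; this pair is among those counted.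

When a further pair of the class is taken up, the gap at B3LYP-D3(BJ)/def2-SVP is usually found within 0.8 kcal/mol of the gap at B3LYP/def2-SVP; a barrier by itself moves by 8.6 kcal/mol in the median, at least twice as far as a gap (0.4 kcal/mol); these numbers are on the change of level alone, not on how true either level is.

The gap of this pair moves by 0.1 kcal/mol, which lies within the 0.8 kcal/mol that covers eight cases of ten; and the order stands: the lower barrier is the trifluoroacetyl member's at B3LYP/def2-SVP and at B3LYP-D3(BJ)/def2-SVP.

How often such an estimate holds was counted on some computed cases of the class; for further cases it may hold less often.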